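In the allene `C=[C:4]=[CH:7]C` the central carbon C4 carries a terminal methylene group on one side and, on the other, C7, which bears a hydrogen and a methyl group. In the amide `C[C:6](N)=[O:1]` the carbonyl carbon C6 holds a methyl group and an amino group and is doubly bonded to O1. The product `C=[C:4]1[C@:6](C)(N)[O:1][C@@H:7]1C` is a four-membered ring of three carbons and one oxygen, with the methylene group still attached to C4 by its double bond.

Reading the drawings against each other, C6-C4 forms and O1-C7 forms. C7-C4 drops to a single bond, and C6-O1 drops to a single bond as well. At the saddle point the reacting atoms O1, C6, C4 and C7 form a ring of four atoms. The saddle point and the minima on both sides of it were optimised at B3LYP-D3(BJ)/def2-SVP; every other level discussed below is a single point on those geometries.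

How high does this saddle point lie, and how far does the answer depend on the level named with it? A convention is needed beforehand: what follows is electronic energy at B3LYP-D3(BJ)/def2-SVP in the gas phase wherever nothing else is named, with each barrier counted from the separated molecules. At the geometry's own level, the calculation finds a 55.5 kcal/mol barrier in electronic energy above the separated molecules at B3LYP-D3(BJ)/def2-SVP in the gas phase.

What do the two triple-zeta levels give? The next level yields a 61.4 kcal/mol barrier in electronic energy above the separated molecules at M06-2X/def2-TZVP//B3LYP-D3(BJ)/def2-SVP in the gas phase. As for the difference, set against B3LYP-D3(BJ)/def2-SVP, M06-2X/def2-TZVP//B3LYP-D3(BJ)/def2-SVP raises the barrier, counted from the separated molecules, by 5.9 kcal/mol, both in electronic energy in the gas phase. The remaining level returns a 59.0 kcal/mol barrier in electronic energy above the separated molecules at ωB97M-V/def2-TZVP//B3LYP-D3(BJ)/def2-SVP in the gas phase. Here, set against B3LYP-D3(BJ)/def2-SVP, ωB97M-V/def2-TZVP//B3LYP-D3(BJ)/def2-SVP raises the barrier, counted from the separated molecules, by 3.5 kcal/mol, both in electronic energy in the gas phase.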